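One change, and I pin it down before anything else. In `C/[CH:8]=[CH:6]\[C:9](=[O:2])[NH:1]O` the atom C6 carries a hydrogen. In `C/C=C(/O)C(=O)NO` the same atom carries a hydroxy group. The methyl end, the carbonyl group and the nitrogen with its own hydroxy group are untouched.

Now I place the change relative to the reacting atoms. I write out the hydrogen member with labels: `C/[CH:8]=[CH:6]\[C:9](=[O:2])[NH:1]O>>C[CH:8]([CH:6]=[C:9]=[O:2])[NH:1]O`. N1 lets go of the carbonyl carbon and attaches to the alkene carbon. N1-C8 forms. N1-C9 breaks. The atoms N1, C9, C6 and C8 make up a ring of four atoms at the transition state. C6 is in that ring. It neither takes on nor gives up a partner atom, and it is bonded directly to both C8 and C9. C6-C8 drops to a single bond. C9-C6 rises to a double bond. The hydroxy member runs through the same list of bonds: `C/[CH:8]=[C:6](/O)[C:9](=[O:2])[NH:1]O>>C[CH:8]([C:6](O)=[C:9]=[O:2])[NH:1]O`.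

I set down my questions. How high is the climb for each member? How far has each of the two nitrogen bonds come at the top? Where does each step end?

The climb needs a convention, stated once: what follows is electronic energy at ωB97M-V/def2-TZVP on geometries from B3LYP-D3(BJ)/def2-SVP in the gas phase wherever nothing else is named, with each barrier counted from the minimum at the reactant end of the path. With that fixed, the calculation gives that going from the hydrogen member to the hydroxy member raises the barrier in electronic energy above the minimum at the reactant end of the path at ωB97M-V/def2-TZVP//B3LYP-D3(BJ)/def2-SVP in the gas phase by 8.4 kcal/mol, from 51.1 kcal/mol to 59.5 kcal/mol.

Next I go to the transition states, one bond at a time. A word on terms: by bond order is meant the Wiberg bond order in the IAO basis, at B3LYP-D3(BJ)/def2-SVP. The varied group stands next to C8, where nitrogen arrives, and next to C9, which nitrogen leaves. Which of these two bonds has moved on further? By the calculation, at the transition state of the hydrogen member, N1-C8 is further along than N1-C9. For the other member, N1-C8 is further along than N1-C9 at the transition state of the hydroxy member. I put the two side by side, and the calculation finds that the two members are about the same in the mean share of their change in bond order that the two forming and breaking bonds have made, the share of its change in bond order that N1-C8 has made, the share of its change in bond order that N1-C9 has made and the synchronicity, all at the transition state.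

That leaves the end of the step. Both products hold the cumulated unit made of C6, C9 and O2, and in the hydroxy member the varied group sits directly on it. Where do the two products lie? According to the calculation, the reaction energy in electronic energy between the minima at the two ends of the path at ωB97M-V/def2-TZVP//B3LYP-D3(BJ)/def2-SVP in the gas phase for the hydroxy member, 31.7 kcal/mol, is higher than that for the hydrogen member, 16.6 kcal/mol.

One check remains, the climb at the geometry's own level. For the first structure the calculation gives a barrier for the hydrogen member of 51.0 kcal/mol in electronic energy above the minimum at the reactant end of the path at B3LYP-D3(BJ)/def2-SVP in the gas phase. For the second structure it gives a barrier for the hydroxy member of 59.5 kcal/mol in electronic energy above the minimum at the reactant end of the path at B3LYP-D3(BJ)/def2-SVP in the gas phase.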